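On the reacting atoms of `C/[N+:8]([CH2-:1])=[CH:6]\C#N.C/[CH:9]=[CH:7]/C=O>>C[N:8]1[CH2:1][C@H:7](C=O)[C@@H:9](C)[C@@H:6]1C#N` the drawing carries a cyano group on one molecule and a formyl group on the other, and each molecule also has a methyl group.

The step drawn here, read from left to right, is a 1,3-dipolar cycloaddition of an azomethine ylide to an alkene.

The ylide `C/[N+:8]([CH2-:1])=[CH:6]\C#N` is a chain of three atoms, C1, N8 and C6. C1 is a methylene end with a formal negative charge. N8 has a formal positive charge and bears the methyl group, and it is joined to C6 by a double bond. C6 bears the cyano group.

The alkene `C/[CH:9]=[CH:7]/C=O` has its double bond at C9-C7. The methyl group stands on C9 and the formyl group on C7, trans to each other across that double bond.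

The product `C[N:8]1[CH2:1][C@H:7](C=O)[C@@H:9](C)[C@@H:6]1C#N` is a single neutral molecule with a five-membered ring made of N8, C1, C7, C9 and C6. Two new bonds close this ring: C6-C9 joins the carbon bearing the cyano group to the carbon bearing the methyl group, and C1-C7 joins the methylene end to the carbon bearing the formyl group. C9-C7 drops to a single bond, and the double bond between N8 and C6 is drawn single in the product. Both formal charges are gone. C6, C7 and C9 are stereocentres as drawn.

A reaction energy here is the product side's energy less the reactant side's, taken between the separate, relaxed molecules of the two sides; throughout this class two molecules become one; energies, geometries and harmonic frequencies alike come from B3LYP-D3(BJ)/def2-SVP, gas phase.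

The electronic reaction energy of this step, -51.3 kcal/mol, becomes -46.3 kcal/mol with zero-point energy: the correction amounts to +5.0 kcal/mol.

Zero-point energy is what vibrations hold even at absolute zero; one molecule made from two has more vibrations than the two had together.

Over all 22,029 computed steps in which two molecules become one, whatever their class, none larger than 28 non-hydrogen atoms, the corrections centre on a median of +4.5 kcal/mol, with four in five between +3.4 kcal/mol and +5.6 kcal/mol; where no class is known, add 4.5 kcal/mol to the electronic reaction energy and keep a margin of 1.1 kcal/mol. That margin comes from the classes counted, most of them cycloadditions, and holds less often outside them.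

For the 449 steps counted in this class alone the correction has a median of +5.2 kcal/mol and spans +4.6 kcal/mol to +6.3 kcal/mol in four cases of five; the step told here stands inside that range.

The reaction energy with zero-point energy of a further step of this class is estimated by its electronic reaction energy plus 5.2 kcal/mol, the margin being 1.1 kcal/mol, as far as that range reaches from the median; neither margin says how accurate a reaction energy is at this level: each measures the spread of the correction.

Worked on this step, the rule by the count of molecules gives -46.8 kcal/mol; computed: -46.3 kcal/mol; 0.5 kcal/mol apart, inside the count's margin of 1.1 kcal/mol.

Worked with the class's median, -51.3 kcal/mol plus 5.2 kcal/mol comes to -46.1 kcal/mol, 0.2 kcal/mol from the computed -46.3 kcal/mol, inside the class's margin of 1.1 kcal/mol; of the two the class's rule lands nearer. This step's electronic reaction energy is better taken from ωB97M-V/def2-TZVP, which on the same geometries gives -60.3 kcal/mol.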